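The two reactants are `OO[C:5]1([OH:3])N[CH2:6]1` and `[CH2:1]=[CH2:8]`. In the first, C5 is a member of a three-membered ring that also holds a nitrogen atom and the methylene carbon C6. C5 bears two further groups outside the ring: a hydroperoxy group and the hydroxyl group made of O3 and H3. The second reactant is an alkene with two methylene carbons, C1 and C8, and nothing else on them. The product, `OO[C:5](N[CH2:6][CH2:8][CH3:1])=[O:3]`, is a single open-chain molecule in which the nitrogen carries a three-carbon chain and C5 holds a carbonyl oxygen.

Setting the two drawings side by side gives the list of changes. C6-C8 forms and C1-H3 forms. O3-H3 breaks and C6-C5 breaks, which opens the ring. C5-O3 rises to a double bond, and C8-C1 drops to a single bond. The six reacting atoms C1, H3, O3, C5, C6 and C8 make up a ring of six atoms at the transition state. The hydroperoxy group and the nitrogen both sit on C5, next to the reacting atoms and outside that ring of six.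

What would one expect from the drawings alone? The forecaster reasoned that the ring bond is weak and that its cleavage should begin to build carbonyl character at C5. It therefore expected C6-C5 to be strongly stretched at the saddle point. The forecaster thought that the unsubstituted alkene should be a poor acceptor for hydrogen until bonding between C6 and C8 has begun. The hydrogen transfer to C1 was thus expected to be the less advanced of the two events. For the height of the barrier, the forecaster argued that the alkene would give no polar assistance, and it expected that cleaving a carbon-carbon single bond in a six-centre process would be costly whatever the driving force.

The geometry of the saddle point comes next, and the calculation gives C1-H3 at 1.27 Å and C6-C8 at 2.35 Å and O3-H3 at 1.35 Å and C6-C5 at 1.71 Å at the transition state. On the ring bond, the forecast of 2.10 Å for C6-C5 came out 0.39 Å too long. On the new bond to hydrogen, the forecast of 1.40 Å for C1-H3 came out 0.13 Å too long, which counts as a hit.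

Distances for bonds of different kinds are awkward to set against each other, and bond orders serve here; charges are IAO charges and bond orders are Wiberg bond orders in the IAO basis, at B3LYP-D3(BJ)/def2-SVP on the data set's geometries. For the ring carbon C6 the calculation gives C6-C5 with a bond order of 0.60 at the transition state and C6-C8 with a bond order of 0.32. On how far these have come: C6-C5 stands at 37% of its change in bond order, and C6-C8 stands at 32% of its change in bond order. For the hydrogen: C1-H3 stands at 56% of its change in bond order, and O3-H3 stands at 62% of its change in bond order. On the forecaster's comparison of the two events: the blind forecast that C6-C5 would be further along than C1-H3 at the transition state does not hold: at the transition state, C6-C5 is less advanced than C1-H3. The two carbon-carbon changes at C6 can be compared as well: at the transition state, C6-C5 and C6-C8 are about equally far along. The two bonds that change only in order are found as C5-O3 with a bond order of 1.34 at the transition state and C8-C1 with a bond order of 1.39. As to where the saddle point stands between the two sides, the four forming and breaking bonds have made 46% of their change in bond order on average, and the saddle point is central.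

Where does the charge sit on the atoms that exchange the hydrogen? The calculation puts 0.25 e on H3 at the transition state, -0.46 e on O3 and -0.42 e on C1.

The energies remain, and their convention has to be fixed: the level is B3LYP-D3/TZVP in the gas phase and the energies are given in electronic energy, unless something else is named; a barrier is counted from the separate reactants, each as the data set optimised it on its own. The energies are the RGD1 data set's own, at B3LYP-D3/TZVP; the set assigned the saddle point to this reaction with a trained classifier and reports no path followed from it at a DFT level; bond orders and charges are ours, at B3LYP-D3(BJ)/def2-SVP on the data set's geometries. The calculation gives a barrier of 41.3 kcal/mol in electronic energy at B3LYP-D3/TZVP in the gas phase (above the separate reactants, each as the data set optimised it on its own). On that number, the blind forecast of 30.0 kcal/mol for the barrier in electronic energy at B3LYP-D3/TZVP in the gas phase (above the separate reactants, each as the data set optimised it on its own) came out 11.3 kcal/mol too low. For the balance of the two sides the calculation gives a reaction energy of -71.1 kcal/mol in electronic energy at B3LYP-D3/TZVP in the gas phase (between the molecules of the two sides, each as the data set optimised it on its own). For the back reaction it gives a reverse barrier of 112.4 kcal/mol in electronic energy at B3LYP-D3/TZVP in the gas phase (above the product as the data set optimised it on its own).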